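Student: How do these two molecules join into one ring, and how high is the barrier on the way there?

Tutor: Let us start from the drawing, with what sits on each atom that reacts. Here is the step: `C[C:8]#[N+:2][CH2-:6].C[C:5](C)=[CH:4]CC#N>>C[C:8]1=[N:2][CH2:6][C@H:4](CC#N)[C:5]1(C)C`. In one molecule, `[CH2-:6][N+:2]#[C:8]C`, a methyl group sits on C8, and C8 is triply bonded to N2. N2 bears the formal positive charge. On its other side N2 holds C6, a methylene end with the formal negative charge. In the other molecule, `C[C:5](C)=[CH:4]CC#N`, C5 carries two methyl groups and is doubly bonded to C4. C4 has one hydrogen and a methylene group, and that methylene group leads on to the cyano group.

The step drawn here, read from left to right, is a 1,3-dipolar cycloaddition of a nitrile ylide to an alkene.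

The drawing also tells us which atoms meet. Two bonds form, C8-C5 and C6-C4. C5-C4 drops to a single bond. The product as drawn holds a five-membered ring. In that product, `C[C:8]1=[N:2][CH2:6][C@H:4](CC#N)[C:5]1(C)C`, C5 keeps both methyl groups and now stands between C4 and C8. C8 keeps its methyl group and is doubly bonded to N2, and the arm with the cyano group stays on C4.

Two conventions come in before we walk along the path. What follows is electronic energy at B3LYP-D3(BJ)/def2-SVP in the gas phase, with each barrier counted from the complex of the two partners, wherever nothing else is named. Charges are IAO charges and bond orders are Wiberg bond orders in the IAO basis.

Now take the atom pairs that have to bond. For C8 with C5 and C6 with C4, the point at 24% of the stretch of the path in which the bonds change has an electronic energy at B3LYP-D3(BJ)/def2-SVP in the gas phase of 9.5 kcal/mol above the complex of the two partners, with 2.49 Å for C8-C5 (bond order 0.13), 2.76 Å for C6-C4 (0.11).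

Where does the transition state lie? The transition state comes at 39% of the stretch of the path in which the bonds change.

How high is the barrier there? The climb comes out as an 11.1 kcal/mol barrier at B3LYP-D3(BJ)/def2-SVP in the gas phase, in electronic energy, above the complex of the two partners. Beside it stands a 12.6 kcal/mol barrier at ωB97M-V/def2-TZVP//B3LYP-D3(BJ)/def2-SVP in the gas phase, in electronic energy, above the complex of the two partners.

How far have the two forming bonds changed at that transition state? At the transition state the two forming bonds stand, on average, at 25% of their change in bond order; under 40% counts as early and over 60% as late, so it is early; the per cent of the stretch measures something else, the place on the way. The path runs in one stage.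

Turn once more to C8 with C5 and C6 with C4, where the point at 73% of the stretch of the path in which the bonds change has an electronic energy at B3LYP-D3(BJ)/def2-SVP in the gas phase of 10.6 kcal/mol below the complex of the two partners, with 1.95 Å for C8-C5 (bond order 0.72), 2.11 Å for C6-C4 (0.73). At 73% of that stretch the path is not yet at its end: the energy there lies 50.9 kcal/mol above the minimum at the product end of the path. The step as a whole has a -61.5 kcal/mol reaction energy at B3LYP-D3(BJ)/def2-SVP in the gas phase, in electronic energy, between the minima at the two ends of the path. This step's reaction energy is better taken from ωB97M-V/def2-TZVP, which on the same geometries gives -70.5 kcal/mol.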